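In the carbodiimide `C[N:2]=[C:4]=NC1CCC1`, a methyl group sits on N2 and a cyclobutyl group on the other nitrogen, and the central carbon C4 carries a double bond to each of these nitrogens. In the carboxylic acid `C[C:5](=[O:1])[OH:9]`, C5 bears a methyl group, the carbonyl oxygen O1 and the hydroxyl oxygen O9, and H9 sits on O9. The reaction as drawn is `C[N:2]=[C:4]=NC1CCC1.C[C:5](=[O:1])[OH:9]>>C[NH:2]/[C:4](=N/C1CCC1)[O:1][C:5](C)=[O:9]`. The step drawn here, read from left to right, is an addition of a carboxylic acid to a carbodiimide over a ring of six, giving the O-acylisourea. H9 passes from O9 to N2: O9-H9 breaks and N2-H9 forms. The carbonyl oxygen O1 bonds to the central carbon: C4-O1 forms. N2-C4 drops to a single bond. In the acid fragment, O1-C5 drops to a single bond and C5-O9 rises to a double bond. The product is `C[NH:2]/[C:4](=N/C1CCC1)[O:1][C:5](C)=[O:9]`. There, N2 carries its methyl group, the former H9 and C4, while C4 carries N2, O1 and the doubly bonded nitrogen with the cyclobutyl group. Barriers are told in electronic energy, at B3LYP-D3(BJ)/def2-SVP; a solvent model enters by single points alone, on the geometries optimised in the gas phase; a barrier is counted from the separated molecules. In a conductor-like polarizable continuum model of acetonitrile this step's barrier is 2.9 kcal/mol; in the SMD (solvation model based on density) continuum model of acetonitrile it is 3.9 kcal/mol; the shift with the change of model is +1.0 kcal/mol. Taking the 47 counted steps of the class together, the shifts centre on a median of +0.9 kcal/mol, with eight of ten inside +0.6 kcal/mol to +1.2 kcal/mol; this step, itself counted, lies within that span. For a further step that belongs to this class, the barrier in the conductor-like model of acetonitrile plus 0.9 kcal/mol serves as the estimate of the one in the SMD model of acetonitrile; the margin on that is 0.3 kcal/mol, the farthest that the span runs from its median; that margin is on the change of model alone. For the step at hand, 2.9 kcal/mol plus 0.9 kcal/mol gives 3.8 kcal/mol, and the calculation in the SMD model of acetonitrile has 3.9 kcal/mol, and that leaves 0.1 kcal/mol, inside the margin; had nothing been added, 1.0 kcal/mol would lie between the two. For steps of this kind the more reliable ωB97M-V/def2-TZVP puts the gas-phase barrier about 6 kcal/mol higher than B3LYP-D3(BJ)/def2-SVP does.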